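`COC(=O)Oc1cn[c:8]([N:4]=[N+:2]=[N-:5])[n:9]c1>>COC(=O)Oc1cn[c:8]2[n:4][n:2][n:5][n:9]2c1`

`c1ccc(-c2cn[c:8]([N:4]=[N+:2]=[N-:5])[n:9]c2)cc1>>c1ccc(-c2cn[c:8]3[n:4][n:2][n:5][n:9]3c2)cc1`

Read from left to right, both reactions drawn here are of one class: each is an azide-tetrazole ring closure.

The methoxycarbonyloxy member and the phenyl member share one core: a pyrimidine ring that carries an azide group on the carbon between its two ring nitrogens. That carbon is C8, and N9 is one of the two nitrogens beside it. The azide chain runs from N4, bonded to C8, through the central N2 to the terminal N5; as drawn, N2 carries the formal positive charge and N5 the formal negative charge. The reacting atoms are the same in both members. The terminal N5 bonds to the ring nitrogen N9, and N9-N5 is the one bond that forms; no bond breaks as drawn. The chain stays connected, and C8-N4 gains double-bond character. The atoms C8, N4, N2, N5 and N9 make up the new ring. Each product is a bicycle in which a five-membered tetrazole ring, with four nitrogens and one carbon, shares an edge with the six-membered pyrimidine ring.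

The changed group sits on the ring carbon opposite C8. That carbon is joined to neither C8 nor N9, and one ring carbon lies between it and N9. In the methoxycarbonyloxy member the group is a carbonate, bonded to the ring through oxygen, with a carbonyl carbon and a methoxy end; in the phenyl member it is a phenyl ring, bonded through carbon. The group appears unaltered in each product.

Gaps of 1.0 kcal/mol or less are left uncalled; the geometries come from the gas phase for both media; the barriers are told in electronic energy, all of them at B3LYP-D3(BJ)/def2-SVP; either member's barrier starts from the reactant at its lowest located minimum.

In the gas phase the barrier is 25.1 kcal/mol for the methoxycarbonyloxy member and 24.8 kcal/mol for the phenyl member: 0.3 kcal/mol apart, and so too close to call.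

The methoxycarbonyloxy member comes to a barrier of 23.9 kcal/mol in a conductor-like polarizable continuum model of acetonitrile, the phenyl member to one of 22.8 kcal/mol, a gap of 1.1 kcal/mol with the phenyl member as the lower.

The barriers move by -1.2 kcal/mol for the methoxycarbonyloxy member and by -2.0 kcal/mol for the phenyl member between the gas phase and the conductor-like model of acetonitrile; the phenyl member's barrier less the methoxycarbonyloxy member's makes a gap of -0.3 kcal/mol before the change and of -1.1 kcal/mol after, a move of 0.8 kcal/mol.

Across 424 counted pairs of 368 reactions in this class, a single barrier moves by a median of 1.0 kcal/mol, the gap of a pair by a median of 0.3 kcal/mol, signs left aside; eight of ten gaps keep within 0.5 kcal/mol; 82 of the pairs have a gap that is called in the gas phase: in the conductor-like model of acetonitrile the order is kept in 59 of these, turned round in none and too close to call in 23; this pair is one of those counted.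

With a further pair of the class in view, the gap in the gas phase carries over to the conductor-like model of acetonitrile as it is, within 0.5 kcal/mol in eight cases of ten; the barriers themselves move at least twice as far: 1.0 kcal/mol in the median against 0.3 kcal/mol; what is counted is how the change of medium carries through a pair, not the error of the continuum model.

The gap of this pair moves by 0.8 kcal/mol, which lies beyond the 0.5 kcal/mol of eight in ten; in the gas phase the two are too close to call; in the conductor-like model of acetonitrile the phenyl member has the lower barrier.

How often such an estimate holds was counted on some computed cases of the class; for further cases it may hold less often.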